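Around the reacting atoms of `CO[C:1](=[S:2])[O:8][c:6]1ccc(Cl)cc1>>CO[C:1]([S:2][c:6]1ccc(Cl)cc1)=[O:8]` sit a methoxy group on C1 and, on the aryl ring, a chlorine atom para to C6. The step drawn here, read from left to right, is a 1,3 shift of an aryl group from oxygen to sulfur in O-aryl thiono compounds.

What is the reactant? In `CO[C:1](=[S:2])[O:8][c:6]1ccc(Cl)cc1` the carbon C1 carries three neighbours: the methoxy oxygen, S2 through a double bond, and O8 through a single bond. O8 is the link from C1 to C6, the ring carbon of the chlorophenyl group, and S2 is terminal, bonded to C1 alone.

Which bonds change? C6-O8 breaks and C6-S2 forms. At the carbon C1, C1-S2 drops to a single bond and O8-C1 rises to a double bond.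

What is new in the product? The product `CO[C:1](=[O:8])[S:2][c:6]1ccc(Cl)cc1` has a carbonyl group at C1 with O8 as its terminal oxygen. S2 now bears two carbons, C1 and C6, and the ring carbon C6 bears sulfur where it bore oxygen.

Geometries from B3LYP-D3(BJ)/def2-SVP; on them electronic energies in the gas phase, barriers from the reactant at its lowest located minimum. This step's barrier is 48.0 kcal/mol at M06-2X/def2-TZVP and 45.6 kcal/mol at ωB97M-V/def2-TZVP: it moves by -2.4 kcal/mol. In its class the 253 steps computed alike have a median move of -2.6 kcal/mol; between -2.8 kcal/mol and -2.4 kcal/mol fall eight of ten moves: this step lies at the upper edge of that span. Take the barrier at M06-2X/def2-TZVP of a next step computed alike and add the median of its class; the barrier at ωB97M-V/def2-TZVP should lie within 0.2 kcal/mol of that: it held in eight of ten or more of these steps. Left as they are, this step's two barriers are 2.4 kcal/mol apart; once the median is added the distance is 0.2 kcal/mol (the sum: 45.4 kcal/mol): within the allowance. The 253 steps counted do not include this step.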